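Student: My notes quote several numbers for the barrier of this one saddle point, so which of them is the barrier?

Tutor: Read the bonds off the drawing: `CC[N+:8](=[CH2:1])[O-:5].CCN=[C:6]=[S:2]>>CC/N=[C:6]1/[CH2:1][N:8](CC)[O:5][S:2]1`. Two bonds form, C1-C6 and O5-S2. C1 is the methylene carbon of the left-hand molecule and O5 is its oxygen, while C6 is the carbon of the right-hand molecule that stands between nitrogen and sulfur, and S2 is that sulfur. In the same step, C1-N8 drops to a single bond and C6-S2 drops to a single bond. C1 stays joined to N8 and C6 stays joined to S2, so a ring closes. The product carries a ring of five atoms, and the nitrogen outside that ring keeps its double bond to C6.

The step drawn here, read from left to right, is a 1,3-dipolar cycloaddition of a nitrone to an isothiocyanate. This way round at the carbon-sulfur double bond is one of several ways in which these two partners could add: at either double bond of the isothiocyanate group, and either way round at each; calculation alone does not settle which way such partners take in an experiment.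

A barrier of this step is one saddle point with several correct numbers attached. So let us put your question in pieces. How high does the saddle point stand? From which starting point is the count taken? How far does the number move when the level of theory changes on the same structures, and how far when the medium changes?

What follows is electronic energy at ωB97M-V/def2-TZVP on geometries from B3LYP-D3(BJ)/def2-SVP in the gas phase, with each barrier counted from the separated molecules, wherever nothing else is named. For this saddle point the calculation arrives at a barrier that comes to 20.0 kcal/mol above the separated molecules, in electronic energy at ωB97M-V/def2-TZVP//B3LYP-D3(BJ)/def2-SVP in the gas phase. That count starts from the two molecules apart. The path itself begins at a minimum, the complex of the two partners, and that starting point carries a barrier that comes to 23.2 kcal/mol above the complex of the two partners, in electronic energy at ωB97M-V/def2-TZVP//B3LYP-D3(BJ)/def2-SVP in the gas phase. Both numbers belong to one saddle point. How far apart do the two zeros lie? Counted from the complex of the two partners the barrier in electronic energy at B3LYP-D3(BJ)/def2-SVP in the gas phase is 4.7 kcal/mol higher than counted from the separated molecules. The depth of the complex is no sharp number here: in a double-zeta basis close partners borrow each other's basis functions, and that lowers both the complex and the transition state by a few kcal/mol against the separated molecules.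

Now keep the structures and change the way their energy is worked out. Level after level on the same structures (the saddle point and the minima on both sides, from B3LYP-D3(BJ)/def2-SVP), the barrier in electronic energy above the separated molecules in the gas phase reads 14.8 kcal/mol at B3LYP-D3(BJ)/def2-SVP, 21.5 kcal/mol at B3LYP/6-31G(d), 18.6 kcal/mol at ωB97X-D/def2-SVP and 20.0 kcal/mol at ωB97M-V/def2-TZVP. Take the level of the geometries as the point of comparison for two of these. In the one case, going from B3LYP-D3(BJ)/def2-SVP to B3LYP/6-31G(d)//B3LYP-D3(BJ)/def2-SVP, in electronic energy in the gas phase, raises the barrier, counted from the separated molecules, by 6.7 kcal/mol. In the other, going from B3LYP-D3(BJ)/def2-SVP to ωB97X-D/def2-SVP//B3LYP-D3(BJ)/def2-SVP, in electronic energy in the gas phase, raises the barrier, counted from the separated molecules, by 3.8 kcal/mol.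

The medium comes next. Does a continuum around the molecules move the number? In one treatment, going from the gas phase to a conductor-like polarizable continuum model of acetonitrile at B3LYP-D3(BJ)/def2-SVP, in electronic energy, raises the barrier, counted from the separated molecules, by 1.9 kcal/mol. In a second, going from the gas phase to the SMD (solvation model based on density) continuum model of acetonitrile at B3LYP-D3(BJ)/def2-SVP, in electronic energy, moves the barrier, counted from the separated molecules, by 0.6 kcal/mol: the two values count as about the same. In a third, going from the gas phase to the SMD (solvation model based on density) continuum model of toluene at B3LYP-D3(BJ)/def2-SVP, in electronic energy, moves the barrier, counted from the separated molecules, by 0.7 kcal/mol: the two values count as about the same.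

Where does the path end, once the ring has closed? The step shows a reaction energy that comes to 7.2 kcal/mol between the minima at the two ends of the path, in electronic energy at B3LYP-D3(BJ)/def2-SVP in the gas phase. The calculation finds a reaction energy that comes to 1.4 kcal/mol between the minima at the two ends of the path, in electronic energy at ωB97M-V/def2-TZVP//B3LYP-D3(BJ)/def2-SVP in the gas phase.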